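In `C[O:4][C:2][CH2:8]c1cccc(F)c1>>C[O:4]/[CH:2]=[CH:8]/c1cccc(F)c1`, a methoxy group sits on C2 through O4, and C8 next to it bears a fluorophenyl ring with its fluorine meta to the point of attachment. The step drawn here, read from left to right, is a 1,2-shift of hydrogen in a singlet carbene.

What is the molecule on the left? It is a methoxy carbene: C2 is the divalent carbon and holds no hydrogen, while C8 is a methylene carbon with H8 as one of its two hydrogens.

What is the molecule on the right? It is an enol ether built from the same atoms, one molecule on each side, with C2 and C8 as its two vinyl carbons. As drawn, the methoxy group and the ring stand trans across the double bond.

Which bonds are new and which are gone? H8-C2 forms, and C2 gains the hydrogen that it lacks on the left. H8-C8 breaks, which leaves C8 with one hydrogen. C8-C2, drawn single on the left, rises to a double bond.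

Which atom changes its bonded partner? That atom is H8, bonded to C8 on the left and to C2 on the right.

The class is one in which one molecule becomes another; the level is B3LYP-D3(BJ)/def2-SVP in the gas phase, for geometries and harmonic frequencies too; each reaction energy is the difference between the reactant and the product, each at its lowest located minimum: what the product side has, less what the reactant side has. This step's reaction energy: -55.5 kcal/mol in electronic energy, -53.4 kcal/mol with zero-point energy; the correction is +2.1 kcal/mol.

The correction is a change in zero-point energy, the energy that every vibration keeps even at absolute zero: as many molecules leave as entered, and what changes is how stiff the vibrations are. Over 14,077 computed steps of every class in which one molecule becomes another (up to 26 non-hydrogen atoms), 0.0 kcal/mol is the median correction, and from -0.9 kcal/mol to +1.8 kcal/mol lie four in five; for a step whose class is not counted, that gives: the electronic reaction energy as it stands, margin 1.8 kcal/mol.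

+1.6 kcal/mol is the median correction of 117 counted steps of this one class; four in five of them lie from +0.8 kcal/mol to +2.0 kcal/mol; this step lies over that range. To estimate the reaction energy with zero-point energy of a further step of this class, add 1.6 kcal/mol to its electronic reaction energy and allow 0.8 kcal/mol (how far that range reaches from its median); neither margin says how accurate a reaction energy is at this level: each measures the spread of the correction.

Worked on this step, the rule by the count of molecules keeps -55.5 kcal/mol; computed: -53.4 kcal/mol; 2.1 kcal/mol apart, outside the count's margin of 1.8 kcal/mol. By the class's median, -55.5 kcal/mol plus 1.6 kcal/mol, the estimate for this step is -53.9 kcal/mol: a gap of 0.5 kcal/mol to the computed -53.4 kcal/mol, inside the class's margin of 0.8 kcal/mol; on this step the class's rule is the closer of the two; a step beyond the end of the class's range that lies nearer the median can still lie inside the class's margin, which is that range's longer side.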